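`[BH3-:1][NH3+:6].CS(=O)(=O)/[N:8]=[CH:3]/c1ccccc1`

Which atoms change their partners in this step, and what sits on each of them?

Start at the imine: N8 carries a methanesulfonyl group through its sulfur, C3 carries a phenyl ring and one hydrogen, and a double bond joins N8 to C3. The other reactant is ammonia borane, where B1 holds three hydrogens, among them H1, and N6 holds three, among them H6. The whole step reads `[BH3-:1][NH3+:6].CS(=O)(=O)/[N:8]=[CH:3]/c1ccccc1>>[BH2:1][NH2:6].CS(=O)(=O)[NH:8][CH2:3]c1ccccc1`. The step drawn here, read from left to right, is a transfer of two hydrogens from an amine borane to an imine.

As drawn, ammonia borane has a formal negative charge on B1 and a formal positive charge on N6. Two molecules stand on the product side. One is aminoborane, with two hydrogens on B1 and two on N6, and both of these atoms are drawn without charge. The other is a sulfonamide, the methanesulfonamide of benzylamine. H1 passes from B1 to C3: B1-H1 breaks and H1-C3 forms. H6 passes from N6 to N8: H6-N6 breaks and H6-N8 forms. C3-N8 drops to a single bond. In the sulfonamide, C3 is a methylene carbon bearing the former H1 and its original hydrogen, and N8 bears the former H6.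

By reaction energy is meant the difference between the separate, relaxed molecules of the two sides; all energies are electronic energies in the gas phase; the two levels differ in how the energy is computed, not in the structures: the geometries are those of B3LYP-D3(BJ)/def2-SVP. The reaction energy of this step is -28.4 kcal/mol at B3LYP-D3(BJ)/def2-SVP, -26.8 kcal/mol at B3LYP-D3(BJ)/def2-TZVP, a shift of +1.6 kcal/mol. Among the 127 steps counted for this class, the same change of level shifts the reaction energy by +1.1 kcal/mol in the median, by +0.5 kcal/mol to +1.8 kcal/mol in eight of ten; this step is among those counted and lies inside that span. With a further step of this class in hand, its reaction energy at B3LYP-D3(BJ)/def2-SVP plus 1.1 kcal/mol stands for the one at B3LYP-D3(BJ)/def2-TZVP, give or take 0.7 kcal/mol (how far that span reaches from its median); it is the shift's spread that the margin measures: how near either level comes to the true value is another matter. Applied to this step, the rule turns -28.4 kcal/mol into -27.3 kcal/mol (plus 1.1 kcal/mol), against -26.8 kcal/mol at B3LYP-D3(BJ)/def2-TZVP; the two values lie 0.5 kcal/mol apart, inside the margin.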